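What sits on and next to the reacting atoms can be read off the reaction as drawn: `CNC(=O)[C@H:6]([CH3:1])[N+:9](C)(C)[O-:5]>>CNC(=O)[CH:6]=[CH2:1].C[N:9](C)[OH:5]`.

The step drawn here, read from left to right, is a Cope elimination.

Which groups does the reactant carry? In the amine oxide `CNC(=O)[C@H:6]([CH3:1])[N+:9](C)(C)[O-:5]`, C6 is a stereocentre bearing one hydrogen, the methyl carbon C1, N9 and the carbonyl carbon of a methylamide group. N9 carries a formal positive charge and bears two methyl groups, O5 and C6. O5 is bonded to N9 alone and carries a formal negative charge. H1 is one of the three hydrogens on C1.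

Which bonds change? Two bonds break and one forms: H1-C1 and C6-N9 break, and H1-O5 forms. C1-C6 rises to a double bond.

What comes out? Two molecules leave the step. The alkene `CNC(=O)[CH:6]=[CH2:1]` carries the new double bond, with C1 as a methylene end and C6 bearing one hydrogen and the methylamide carbonyl group. In the hydroxylamine `C[N:9](C)[OH:5]`, O5 bears the former H1, and neither N9 nor O5 has a formal charge.

The geometries come from B3LYP-D3(BJ)/def2-SVP; the barriers, electronic energies in the gas phase, count from the reactant at its lowest located minimum.

This step's barrier reads 22.5 kcal/mol at B3LYP-D3(BJ)/def2-SVP and 24.4 kcal/mol at B3LYP-D3(BJ)/def2-TZVP, a move by +1.9 kcal/mol. Over 58 steps of the class, computed alike, that change has a median of +2.9 kcal/mol; its middle eight tenths run from +1.7 kcal/mol to +3.7 kcal/mol: this step lies inside that span.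

For a next step of this class computed alike, add the class's median to its barrier at B3LYP-D3(BJ)/def2-SVP and allow 1.2 kcal/mol either way for the barrier at B3LYP-D3(BJ)/def2-TZVP: eight of ten or more of the counted steps lay inside. With nothing added this step's barrier at B3LYP-D3(BJ)/def2-SVP lies 1.9 kcal/mol from the one at B3LYP-D3(BJ)/def2-TZVP; the class's median brings it to 25.4 kcal/mol, which is 1.0 kcal/mol off: within the allowance. This step is itself among the 58 steps counted. B3LYP-D3(BJ)/def2-TZVP puts this step's barrier too low: on the same geometries ωB97M-V/def2-TZVP gives 31.6 kcal/mol.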